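The step as drawn, `CC[C:4](=[O:6])/[C:5](CC#N)=[C:3](/C)[O:2][C:9](C)=O>>CC/[C:4]([O:6][C:9](C)=O)=[C:5](\CC#N)[C:3](C)=[O:2]`, has one bond to make and one bond to break. O6-C9 forms. O2-C9 breaks. The step drawn here, read from left to right, is a 1,5-shift of an acyl group between the two oxygens of an enol ester of a 1,3-dicarbonyl compound. The reactant `CC[C:4](=[O:6])/[C:5](CC#N)=[C:3](/C)[O:2][C:9](C)=O` is that enol ester. Its O2 stands on the alkene carbon C3 and bears the acetyl group, whose carbonyl carbon is C9, while O6 is the ketone oxygen on C4. The product `CC/[C:4]([O:6][C:9](C)=O)=[C:5](\CC#N)[C:3](C)=[O:2]` is an isomer of the reactant and again an enol ester, with the acetyl group now on O6 and a ketone oxygen, O2, on C3.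

Between the two oxygens lie three carbons, C3, C5 and C4, in that order along the chain. Besides the two bonds at C9, four bonds of this chain change as drawn. C4-C5 rises to a double bond, and C3-O2 rises to a double bond. O6-C4 drops to a single bond, and C5-C3 drops to a single bond. Counted from the drawn structures, one bond forms, one breaks and four change their order. The alkene of the reactant lies between C3 and C5, and the alkene of the product lies between C4 and C5.

The acetyl group travels whole: C9 keeps its methyl group and its own carbonyl oxygen on both sides of the arrow, and only its partner among the two chain oxygens changes. The two ends of the chain bear different groups, a methyl group on C3 and an ethyl group on C4. The middle carbon C5 bears a cyanomethyl group on both sides of the arrow, a methylene unit joined to the cyano group. No bond of that group changes, and no hydrogen atom takes part in the bonds that do. The ketone of the reactant therefore sits beside the ethyl group, and the ketone of the product sits beside the methyl group.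

A bond's progress is the share made of its change in Wiberg bond order from end to end of the path; the energies, electronic, in the gas phase, at B3LYP-D3(BJ)/def2-SVP, count from the minimum at the reactant end of the path. This step's barrier is 11.3 kcal/mol and its reaction energy +0.6 kcal/mol. At the saddle point O6-C9 measures 1.73 Å (bond order 0.47) and O2-C9 measures 1.75 Å (bond order 0.46). On the mean the two forming and breaking bonds have come 51% of their way at the saddle point; the 73 steps of its class computed alike show a median of 50%, eight of ten between 49% and 51%: this step lies at the upper edge of that span, within a point of its end. Up to a reaction energy of +0.3 kcal/mol, their median, these steps make up the half with the lower reaction energies, with saddle points at a median of 50%; the other half at 51%: within a point of each other: in this class the two halves do not part; this step is of the half with the higher reaction energies. Three classes computed alike, in the order of their median reaction energies, each with that median and with the median of how far the bonds have come at its saddle points: 205 steps of the kind a 1,3-dipolar cycloaddition of a nitrile sulfide to an alkyne: -75.4 kcal/mol, 18%; 142 steps of the kind a loss of carbon dioxide from a beta-lactone ([2+2] cycloreversion to an alkene): -14.7 kcal/mol, 59%; this step's own class, 73 steps: +0.3 kcal/mol, 50%. In this step's class the bonds have come within one point of the class's median in eight of ten or more of the steps: so much to allow for on a next step of the class.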